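The question is which bonds change, and between which atoms, in the step `C=[CH:1][O:8][CH2:5][NH:2]C#N>>[O:8]=[CH2:5].C=[CH:1][NH:2]C#N`, and what the barrier of this step says for a further step of its class.

As drawn, a vinyl group sits on O8 through C1, the methylene carbon C5 stands between O8 and N2, and N2 carries the cyano group and one hydrogen.

What changes in this step is this: a carbon-nitrogen bond forms, a carbon-nitrogen bond breaks, a carbon-oxygen bond breaks and a carbon-oxygen single bond becomes a double bond; the class of this step holds steps that start from one molecule, taken from two public data sets and computed anew, that share one pattern of such changes with it.

The class takes in which changing bonds share an atom and leaves out all else in a structure; in size the members go up to 10 non-hydrogen atoms.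

The reactant `C=[CH:1][O:8][CH2:5][NH:2]C#N` is a single open-chain molecule, a vinyl ether and a substituted cyanamide at once, and it gives two molecules. The changes lie along the chain C1, O8, C5, N2. C1-O8 breaks and N2-C1 forms. C5-N2 breaks and C5-O8 rises to a double bond. At the saddle point the reacting atoms form a ring of four atoms. What is new in the products is a carbonyl group in formaldehyde `[CH2:5]=[O:8]`, where C5 bears O8 as its doubly bonded oxygen, and a vinyl group on nitrogen in the vinyl cyanamide `C=[CH:1][NH:2]C#N`, where C1 now bears N2.

The two barriers told here count from the minimum at the reactant end of the path; in this class one molecule passes through the saddle point; all at B3LYP-D3(BJ)/def2-SVP in the gas phase, the geometries and harmonic frequencies too.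

No vibration is ever at rest; what all of them keep at absolute zero is the zero-point energy, and its change enters the barrier.

The electronic barrier of this step, 76.2 kcal/mol, becomes 73.7 kcal/mol with zero-point energy: the correction amounts to -2.5 kcal/mol.

In the 123 steps counted for this class the median correction is -1.9 kcal/mol, four in five from -2.9 kcal/mol to -1.2 kcal/mol; this step's correction lies inside that range.

For a further step of the class: its electronic barrier less 1.9 kcal/mol, margin 1.0 kcal/mol: enough in at least four of five counted steps.

Here: 76.2 kcal/mol less 1.9 kcal/mol leaves 74.3 kcal/mol, against 73.7 kcal/mol computed: 0.6 kcal/mol apart, inside the margin.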